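`CO[c:8]1[cH:4][cH:9]o[cH:3]1.FC(F)(F)[CH:6]=[O:5]>>CO[C:8]1=[CH:4][C@H:9]2O[C@@H:3]1[O:5][C@H:6]2C(F)(F)F`

As drawn, a furan ring that carries a methoxy group meets an aldehyde that carries a trifluoromethyl group. Two new single bonds join them, C9-C6 forms and C3-O5 forms, and the product is a bicyclic acetal with one ring double bond. In the names used below, partner A is `CO[c:8]1[cH:4][cH:9]o[cH:3]1`, which bears C3, C4, C8 and C9, and partner B is `[O:5]=[CH:6]C(F)(F)F`, which bears O5 and C6.

For the starting point of the numbers, at the reactant end of the path the two partners lie side by side in one complex.

The Wiberg bond orders (IAO basis, at B3LYP-D3(BJ)/def2-SVP) of the bonds that change, each at the reactant end of the path, at the transition state and at the product end: C9-C6 0.04, 0.58, 0.93; C3-O5 0.02, 0.32, 0.89; C4-C8 1.23, 1.49, 1.73; C9-C4 1.57, 1.19, 1.01; C8-C3 1.52, 1.21, 0.96; C6-O5 1.93, 1.38, 0.97.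

C9-C6 links the unsubstituted furan carbon next to the ring oxygen with the aldehyde carbon, while C3-O5 links the other carbon next to the ring oxygen, the neighbour of the methoxy-bearing carbon, with the carbonyl oxygen. In the computed endo transition state, where the reacting atoms form a ring of six, among the bonds that form or break the one furthest along at the transition state is C9-C6, which forms, at 61% of its change in bond order; the one least far along is C3-O5, which forms, at 34%.

Both molecules change shape on the way there, the furan ring at C3 and C9 and the aldehyde at C6. In the calculation, to reach its shape at the transition state partner A needs 26.5 kcal/mol of electronic energy and partner B 19.3 kcal/mol at B3LYP-D3(BJ)/def2-SVP in the gas phase: the larger part of the distortion is partner A's. Set beside that cost, the calculation finds an electronic interaction energy of -36.1 kcal/mol between the two distorted partners at the transition state at B3LYP-D3(BJ)/def2-SVP in the gas phase.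

Atom by atom, the IAO charge, at B3LYP-D3(BJ)/def2-SVP, in e at the reactant end of the path, the transition state, the product end: C9 0.01, 0.04, 0.08; C4 -0.25, -0.22, -0.28; C8 0.15, 0.19, 0.19; C3 -0.02, 0.16, 0.25; C6 0.20, 0.08, 0.03; O5 -0.33, -0.49, -0.41.

O5 is the carbonyl oxygen of the aldehyde, bonded as drawn to C6 alone. According to the computed charges, on the way to the transition state O5 has become more negative by 0.16 e: the largest such shift among the labelled atoms.

C3 sits in the furan between the ring oxygen and the carbon that holds the methoxy group, and in the product it carries two oxygen atoms. At this position, among the labelled atoms C3 has become more positive by 0.18 e on the way to the transition state, more than any other.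

The Wiberg orders of an atom's own changing bonds, summed at the reactant end of the path, then at the transition state, then at the product end: O5 (C3-O5 and C6-O5): 1.95, 1.70, 1.86, with its lowest value at the transition state; C3 (C3-O5 and C8-C3): 1.54, 1.53, 1.85, with a value at the transition state that is neither its lowest nor its highest by as much as 0.10.

For the addition of the aldehyde across C3 and C9 the calculation gives a barrier in electronic energy above the separated molecules at ωB97M-V/def2-TZVP//B3LYP-D3(BJ)/def2-SVP in the gas phase that comes to 12.6 kcal/mol.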